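Start with the bonds, and read them off this drawing: `CO[C:4]1=[C:3](OC)[C@@H:2](Cc2ccccc2)[C:6]1=O>>CO[C:4](/[C:3](OC)=[CH:2]\Cc1ccccc1)=[C:6]=O`. One bond has to break, C6-C2. No new bond forms between atoms that were apart. The reactant holds a four-membered ring, and the product has none. Three neighbouring bonds also change as drawn: C6-C4 rises to a double bond, C3-C2 rises to a double bond, and C4-C3 drops to a single bond. The step drawn here, read from left to right, is an electrocyclic ring opening of a cyclobutenone to a vinylketene.

Now, how high is the barrier? One saddle point can be quoted as several correct numbers, so you have two questions to keep apart. What happens to the number when you change the kind of energy? And what happens when you keep the structures and change the level of theory?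

Let us fix our starting point. Barriers are counted from the reactant at its lowest located minimum; unless something else is named they are given in electronic energy, in the gas phase, at ωB97M-V/def2-TZVP//B3LYP-D3(BJ)/def2-SVP. For the saddle point of this ring opening, the calculation finds a barrier in electronic energy above the reactant at its lowest located minimum at ωB97M-V/def2-TZVP//B3LYP-D3(BJ)/def2-SVP in the gas phase that comes to 36.0 kcal/mol.

Take the kinds of energy one at a time. With zero-point energy included, you reach a barrier in electronic energy with zero-point energy above the reactant at its lowest located minimum at ωB97M-V/def2-TZVP//B3LYP-D3(BJ)/def2-SVP in the gas phase that comes to 34.1 kcal/mol. What is the enthalpy of activation? It is the difference in enthalpy between the saddle point and the reactant. Here you have a barrier in enthalpy above the reactant at its lowest located minimum at ωB97M-V/def2-TZVP//B3LYP-D3(BJ)/def2-SVP in the gas phase that comes to 34.1 kcal/mol. Free energy comes next, and the harmonic treatment gives a barrier in free energy (harmonic, 1 atm) above the reactant at its lowest located minimum at ωB97M-V/def2-TZVP//B3LYP-D3(BJ)/def2-SVP in the gas phase that comes to 33.9 kcal/mol. Treat the low modes after Grimme and you read a barrier in free energy (low modes after Grimme, 1 atm) above the reactant at its lowest located minimum at ωB97M-V/def2-TZVP//B3LYP-D3(BJ)/def2-SVP in the gas phase that comes to 34.0 kcal/mol. What about the standard state? Harmonic free energy then gives a barrier in free energy (harmonic, 1 M) above the reactant at its lowest located minimum at ωB97M-V/def2-TZVP//B3LYP-D3(BJ)/def2-SVP in the gas phase that comes to 33.9 kcal/mol, and the Grimme treatment gives a barrier in free energy (low modes after Grimme, 1 M) above the reactant at its lowest located minimum at ωB97M-V/def2-TZVP//B3LYP-D3(BJ)/def2-SVP in the gas phase that comes to 34.0 kcal/mol. Try the same move at the level that produced the geometries: going from electronic energy to free energy (harmonic, 1 atm) at B3LYP-D3(BJ)/def2-SVP in the gas phase lowers the barrier, counted from the reactant at its lowest located minimum, by 2.1 kcal/mol.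

Now hold the structures still and change the functional and basis set. Here are the five levels side by side: keeping the structures of the saddle point and of the minima on both sides as B3LYP-D3(BJ)/def2-SVP gave them, the barrier in electronic energy above the reactant at its lowest located minimum in the gas phase is 32.2 kcal/mol at B3LYP-D3(BJ)/def2-SVP, 36.1 kcal/mol at M06-2X/6-311+G(d,p), 34.4 kcal/mol at PBE0-D3(BJ)/def2-TZVP, 37.9 kcal/mol at ωB97X-D/6-311+G(d,p) and 36.0 kcal/mol at ωB97M-V/def2-TZVP. Measure each against the geometry's own level. For the first comparison, going from B3LYP-D3(BJ)/def2-SVP to M06-2X/6-311+G(d,p)//B3LYP-D3(BJ)/def2-SVP, in electronic energy in the gas phase, raises the barrier, counted from the reactant at its lowest located minimum, by 3.9 kcal/mol. For the second, going from B3LYP-D3(BJ)/def2-SVP to PBE0-D3(BJ)/def2-TZVP//B3LYP-D3(BJ)/def2-SVP, in electronic energy in the gas phase, raises the barrier, counted from the reactant at its lowest located minimum, by 2.2 kcal/mol. For the third, going from B3LYP-D3(BJ)/def2-SVP to ωB97X-D/6-311+G(d,p)//B3LYP-D3(BJ)/def2-SVP, in electronic energy in the gas phase, raises the barrier, counted from the reactant at its lowest located minimum, by 5.7 kcal/mol.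

Where does the step lead? The opening carries a reaction energy in electronic energy between the minima at the two ends of the path at B3LYP-D3(BJ)/def2-SVP in the gas phase that comes to 20.0 kcal/mol. It also carries a reaction energy in electronic energy between the minima at the two ends of the path at ωB97M-V/def2-TZVP//B3LYP-D3(BJ)/def2-SVP in the gas phase that comes to 21.8 kcal/mol.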